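In the nitrone `c1ccc([N+:8](=[CH2:6])[O-:4])cc1` the nitrogen N8 carries a phenyl ring, the oxygen O4 and the methylene end C6. It is drawn with a double bond to C6, a positive formal charge on N8 and a negative one on O4. In the alkyne `FC(F)(F)C[C:9]#[CH:7]` the triple bond joins C7 and C9. C7 is the terminal carbon and bears one hydrogen. C9 bears the trifluoroethyl group, whose methylene stands between C9 and the trifluoromethyl group. The nitrone reacts through C6 and O4, the alkyne through C7 and C9.

Which end goes to which carbon? Two pairings can be drawn, and each closes a five-membered ring of O4, N8, C6, C7 and C9. In the substituted carbon at carbon path, C6-C9 and O4-C7 form: `c1ccc([N+:8](=[CH2:6])[O-:4])cc1.FC(F)(F)C[C:9]#[CH:7]>>FC(F)(F)C[C:9]1=[CH:7][O:4][N:8](c2ccccc2)[CH2:6]1`. In the substituted carbon at oxygen path, C6-C7 and O4-C9 form: `c1ccc([N+:8](=[CH2:6])[O-:4])cc1.FC(F)(F)C[C:9]#[CH:7]>>FC(F)(F)C[C:9]1=[CH:7][CH2:6][N:8](c2ccccc2)[O:4]1`. In both products C6-N8 drops to a single bond, and C7 and C9 are joined by a drawn double bond. The trifluoroethyl group stays on C9, which is bonded to C6 in one product and to O4 in the other.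

What should tell the two pairings apart? The forecaster reasoned that C6 on the terminal carbon would keep the trifluoroethyl group away from the phenyl ring and the rest of the nitrone. It thought that the small oxygen would tolerate the neighbouring substituent on C9. The forecaster expected C9 to be the alkyne carbon poorer in electrons through the pull of the trifluoromethyl group, and it reasoned that the oxygen would pair with that carbon. The forecaster expected that the substituted carbon at oxygen path would have the lower barrier. It judged that the remote trifluoromethyl group should limit the electronic contribution to the gap. It guessed a figure for that gap.

The level is ωB97M-V/def2-TZVP//B3LYP-D3(BJ)/def2-SVP in the gas phase, the energies are given in electronic energy and a barrier is counted from the separated molecules, unless something else is named. On the order of the two barriers, the blind forecast that the substituted carbon at oxygen path would have the lower barrier holds: the barrier in electronic energy above the separated molecules at ωB97M-V/def2-TZVP//B3LYP-D3(BJ)/def2-SVP in the gas phase on the substituted carbon at carbon path, 10.2 kcal/mol, is higher than that on the substituted carbon at oxygen path, 8.0 kcal/mol. The blind forecast of 3.0 kcal/mol for the gap by which the substituted carbon at oxygen path would lie below the other, both barriers taken in electronic energy above the separated molecules at ωB97M-V/def2-TZVP//B3LYP-D3(BJ)/def2-SVP in the gas phase, came out 0.8 kcal/mol too large, which counts as a hit.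

What do the two saddle points look like? Each holds the reacting atoms in a ring of five atoms. One has 2.22 Å for C6-C9 and 2.14 Å for O4-C7 at the transition state of the substituted carbon at carbon path. The rival saddle point has 2.19 Å for C6-C7 and 2.21 Å for O4-C9 at the transition state of the substituted carbon at oxygen path.

The next question is how far the new bonds have come. By bond order is meant the Wiberg bond order in the IAO basis, at B3LYP-D3(BJ)/def2-SVP. C6-C9 has made 32% of its change in bond order at the transition state of the substituted carbon at carbon path, and O4-C7 has made 27% of its change in bond order. C6-C9 and O4-C7 are about equally far along at the transition state of the substituted carbon at carbon path. On the rival path, C6-C7 has made 33% of its change in bond order at the transition state of the substituted carbon at oxygen path, and O4-C9 has made 24% of its change in bond order. For the place of the saddle point along each path, the transition state is early in both paths.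

Now the two paths stand side by side. The substituted carbon at oxygen path is favoured over the substituted carbon at carbon path, of the paths computed. The barrier in electronic energy above the separated molecules at ωB97M-V/def2-TZVP//B3LYP-D3(BJ)/def2-SVP in the gas phase of the substituted carbon at carbon path lies 2.2 kcal/mol above that of the substituted carbon at oxygen path.

What of the products? Each is a five-membered ring with one carbon-carbon double bond, and they differ in the neighbour of the carbon that bears the trifluoroethyl group. For these two rings, the reaction energy in electronic energy between the separate, relaxed molecules of the two sides at ωB97M-V/def2-TZVP//B3LYP-D3(BJ)/def2-SVP in the gas phase on the substituted carbon at carbon path, -54.2 kcal/mol, is higher than that on the substituted carbon at oxygen path, -55.8 kcal/mol.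

For the geometry's own level, the barrier in electronic energy above the separated molecules at B3LYP-D3(BJ)/def2-SVP in the gas phase on the substituted carbon at oxygen path, 3.1 kcal/mol, is lower than that on the substituted carbon at carbon path, 4.4 kcal/mol.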